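`C[C:2]1=[C:3](c2c(F)c(F)c(F)c(F)c2F)[CH2:9][O:1][S@:7](=O)[CH2:8]1>>C[C:2]([C:3](c1c(F)c(F)c(F)c(F)c1F)=[CH2:9])=[CH2:8].O=[S:7]=[O:1]`

`C[C:2]1=[C:3](c2cccc([N+](=O)[O-])c2)[CH2:9][O:1][S@:7](=O)[CH2:8]1>>C[C:2]([C:3](c1cccc([N+](=O)[O-])c1)=[CH2:9])=[CH2:8].O=[S:7]=[O:1]`

Taken from left to right as drawn, the one reaction is a retro-hetero-Diels-Alder loss of sulfur dioxide from a sultine to a diene and so is the other.

The single change between the two structures is the aryl group on C3: a pentafluorophenyl ring in the pentafluorophenyl member, a 3-nitrophenyl ring in the 3-nitrophenyl member. The left-hand side of each reaction holds one molecule, a six-membered ring made up of C2, C3, C9, O1, S7 and C8, with a second oxygen on S7 and a double bond between C2 and C3. The right-hand side holds two molecules: the diene and sulfur dioxide.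

The bond changes are common to both members. C8-S7 and C9-O1 are gone on the right-hand side, which leaves S7 with its two oxygens as a separate molecule. C8-C2 and C3-C9, single on the left, are double on the right, and C8 and C9 are the two methylene ends of the diene. C2-C3, double on the left, is single on the right. O1-S7, single on the left, is double on the right.

In both members the aryl ring is bonded directly to C3, an atom whose bonds change, on both sides of the reaction. Its substituents stand further off: in the pentafluorophenyl ring, a fluorine on each of the five remaining ring carbons; in the 3-nitrophenyl ring, one nitro group, two ring bonds from the carbon attached to C3.

Two reaction energies within 1.0 kcal/mol of each other are too close to call; otherwise the more negative one is named as the lower; the same structures, those optimised in the gas phase, are used in both media; for both members the reaction energy is taken between the separate, relaxed molecules of the two sides, right-hand side less left-hand side; the reaction energies compared are electronic ones, from the single level B3LYP-D3(BJ)/def2-SVP. Taken in the gas phase, the reaction energy is 17.6 kcal/mol in the pentafluorophenyl member's case and 16.5 kcal/mol in the 3-nitrophenyl member's: a difference of 1.1 kcal/mol, and the 3-nitrophenyl member lies lower. For the reaction energy in a conductor-like polarizable continuum model of acetonitrile the calculation returns 18.5 kcal/mol for the pentafluorophenyl member and 17.6 kcal/mol for the 3-nitrophenyl member; with a difference of 0.9 kcal/mol no lower member is named. On paper, the 3-nitrophenyl member's reaction forwards and the pentafluorophenyl member's backwards add up to an exchange, whose energy is the 3-nitrophenyl member's reaction energy less the pentafluorophenyl member's. Putting the conductor-like model of acetonitrile in place of the gas phase shifts the pentafluorophenyl member's reaction energy by +0.9 kcal/mol and the 3-nitrophenyl member's by +1.1 kcal/mol; the difference was -1.1 kcal/mol and becomes -0.9 kcal/mol: a change of 0.2 kcal/mol. The count for this class covers 240 pairs built from 221 reactions: by size, reaction energies shift by 0.6 kcal/mol in the median and differences change by 0.3 kcal/mol; eight in ten differences change by no more than 0.7 kcal/mol; 132 pairs can be ranked in the gas phase, and in the conductor-like model of acetonitrile the ranking is unchanged in 120, reversed in none and lost, as too close, in 12; this pair was itself counted. For one more pair from the class, carry the difference in the gas phase over unchanged; eight times out of ten the difference in the conductor-like model of acetonitrile lies within 0.7 kcal/mol of that; in 120 of the 132 ranked pairs the lower member stays the same; single reaction energies are shifted at least twice as much, 0.6 kcal/mol against 0.3 kcal/mol in the median; the accuracy of the continuum model is not what these counts test. In this pair the difference changes by 0.2 kcal/mol, within the rule's 0.7 kcal/mol; and a ranking is possible in the gas phase (the 3-nitrophenyl member lower) but not in the conductor-like model of acetonitrile.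

How often such an estimate holds was counted on some computed cases of the class; for further cases it may hold less often.

The def2-SVP basis is too small for the bonds of oxidised sulfur. With the geometries unchanged, a better level, ωB97M-V/def2-TZVP, gives gas-phase reaction energies of +10.6 kcal/mol for the pentafluorophenyl member and +10.0 kcal/mol for the 3-nitrophenyl member.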